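`COC(=O)[C:2](C)=[N+:3]=[N-:6].CC[C:9](C)=[S:1]`

Start with the ring of atoms in which the bonds change: at the saddle point the reacting atoms C2, N3, N6, C9 and S1 form a ring of five. Here is the reaction as drawn: `COC(=O)[C:2](C)=[N+:3]=[N-:6].CC[C:9](C)=[S:1]>>CC[C@@:9]1(C)[N:6]=[N:3][C@@:2](C)(C(=O)OC)[S:1]1`. The step drawn here, read from left to right, is a 1,3-dipolar cycloaddition of a diazo compound to a thiocarbonyl group.

What does each molecule bring? In the diazo compound `COC(=O)[C:2](C)=[N+:3]=[N-:6]`, C2 bears a methyl group and the ester group and is double-bonded to N3. N3 carries a formal positive charge and is double-bonded to N6, which carries a formal negative charge. In the thiocarbonyl compound `CC[C:9](C)=[S:1]`, C9 bears a methyl group and an ethyl group and is double-bonded to S1.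

Which bonds change? You see C2-S1 form and N6-C9 form, while C2-N3 drops to a single bond and S1-C9 drops to a single bond. And what is new in the product, `CC[C@@:9]1(C)[N:6]=[N:3][C@@:2](C)(C(=O)OC)[S:1]1`? It has a ring closed through both new bonds, and the formal charges are gone. C2 now bears S1, N3, the methyl group and the ester group; C9 now bears S1, N6, the methyl group and the ethyl group.

In this class two molecules meet at the saddle point; level, geometries and harmonic frequencies: B3LYP-D3(BJ)/def2-SVP, gas phase; both barriers count from the separated molecules. A barrier with zero-point energy is the electronic barrier plus the change in the energy that vibrations retain at absolute zero. For this step the calculation gives 3.2 kcal/mol in electronic energy and 4.7 kcal/mol with zero-point energy: its correction is +1.5 kcal/mol. 47 steps of the class are counted: their median correction is +1.4 kcal/mol, and four of five run from +1.0 kcal/mol to +1.9 kcal/mol; this step's correction lies inside that range. The class's lesson for a further step: electronic barrier plus 1.4 kcal/mol for the barrier with zero-point energy; a margin of 0.5 kcal/mol covered at least four in five counted steps. On this step the rule predicts 4.6 kcal/mol, the calculation finds 4.7 kcal/mol, 0.1 kcal/mol away, inside the margin.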